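`O=[C:5]1[CH2:2][CH2:9][N:1]1c1c(F)c(F)c(F)c(F)c1F>>O=[C:5]=[N:1]c1c(F)c(F)c(F)c(F)c1F.[CH2:2]=[CH2:9]`

`CC(=O)c1ccc([N:1]2[CH2:9][CH2:2][C:5]2=O)cc1>>CC(=O)c1ccc([N:1]=[C:5]=O)cc1.[CH2:9]=[CH2:2]`

Read from left to right, both reactions drawn here are of one class: each is a [2+2] cycloreversion of a beta-lactam to an alkene and an isocyanate.

One group separates these two beta-lactams: the aryl group on N1, which is pentafluorophenyl in the pentafluorophenyl member and 4-acetylphenyl in the 4-acetylphenyl member. The rest of the two drawings is identical. Each reactant is built on a four-membered ring of one nitrogen and three carbons; one of those carbons carries a carbonyl oxygen, and the other two are methylene groups. Going round the ring by label, N1 is bonded to the carbonyl carbon C5 and to the methylene carbon C9, C5 is bonded to the methylene carbon C2, and C2 is bonded to C9.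

In both members, two ring bonds break: C2-C5 and C9-N1. No bond forms between atoms that were apart in the reactant. The two ring bonds that remain change in the drawing: C2-C9 rises to a double bond, and N1-C5 rises to a double bond.

The varied group sits directly on N1, an atom that loses a bond. In the pentafluorophenyl member, all five free positions of the benzene ring carry fluorine, including the two carbons next to the one bonded to N1. In the 4-acetylphenyl member, the benzene ring carries four hydrogens and an acetyl group, which stands on the ring carbon opposite the one bonded to N1.

Each member comes apart into two molecules. C2 and C9 leave as ethylene. The other product is an aryl isocyanate, with C5 bonded to N1 and to its oxygen, and the aryl group still on N1.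

Which barrier is the lower is said only for gaps over 1.0 kcal/mol; the energies in both media rest on the geometries optimised in the gas phase; both members' barriers are counted from the reactant at its lowest located minimum; the kind of energy and the level stay the same throughout: electronic energy, at B3LYP-D3(BJ)/def2-SVP.

The pentafluorophenyl member's barrier stands at 53.7 kcal/mol and the 4-acetylphenyl member's at 58.5 kcal/mol in the gas phase, a gap of 4.8 kcal/mol with the pentafluorophenyl member as the lower.

In a conductor-like polarizable continuum model of toluene, the pentafluorophenyl member has a barrier of 53.8 kcal/mol and the 4-acetylphenyl member one of 58.6 kcal/mol: the pentafluorophenyl member has the lower barrier, by 4.8 kcal/mol.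

Between the gas phase and the conductor-like model of toluene the two barriers move by +0.1 kcal/mol (the pentafluorophenyl member) and +0.1 kcal/mol (the 4-acetylphenyl member): taken as the 4-acetylphenyl member's barrier less the pentafluorophenyl member's, the gap is +4.8 kcal/mol before the change and after, the same to the tenth.

For the 41 pairs counted in this class, which 32 reactions make up, by size, the median move is 0.4 kcal/mol for a barrier and 0.5 kcal/mol for a gap, and eight gaps of ten move by 0.7 kcal/mol or less; of the 12 pairs whose gap is called in the gas phase, the order in the conductor-like model of toluene is the same in 12, the reverse in none and too close to call in none; the class's count takes in this pair too.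

For a further pair of this class, the gap in the conductor-like model of toluene is usually found within 0.7 kcal/mol of the gap in the gas phase; a barrier's own median move, 0.4 kcal/mol, does not exceed a gap's 0.5 kcal/mol; the 0.7 kcal/mol comes from the spread of the gaps' moves and says nothing of the error of the continuum model.

This pair's own move of the gap, 0.0 kcal/mol, lies within the 0.7 kcal/mol that covers eight cases of ten; the pair's order holds: the pentafluorophenyl member has the lower barrier in the gas phase and in the conductor-like model of toluene.

How often such an estimate holds was counted on some computed cases of the class; for further cases it may hold less often.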